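The bonds that have to be made and broken can be read off the drawn reaction: `C[C:7]1=[CH:4][CH:6]=[C:3](C#N)[CH2:8][S:9](=O)(=O)[CH2:1]1>>C[C:7](/[CH:4]=[CH:6]\[C:3](C#N)=[CH2:8])=[CH2:1].O=[S:9]=O`. As drawn, from left to right, this step is a cheletropic loss of sulfur dioxide from a 2,7-dihydrothiepine 1,1-dioxide to a hexa-1,3,5-triene whose middle double bond is cis along the chain. The reactant is a seven-membered ring of six carbons and one sulfur. S9 carries two oxygens and stands between the two methylene carbons, C1 and C8. The remaining ring atoms run C3, C6, C4 and C7, with double bonds at C3-C6 and C4-C7. C3 bears the cyano group, C7 a methyl group, and C4 and C6 one hydrogen each. C8-S9 breaks and C1-S9 breaks, and S9 leaves with its two oxygens as sulfur dioxide. No pair of atoms that stood apart in the ring becomes bonded. C3-C6 drops to a single bond and C4-C7 drops to a single bond. C8-C3 rises to a double bond, C6-C4 rises to a double bond and C7-C1 rises to a double bond. C1 and C8 are now the methylene ends of an open chain, each with two hydrogens and a double bond to carbon. Barriers from the reactant at its lowest located minimum, in electronic energy, in the gas phase, on geometries optimised at B3LYP-D3(BJ)/def2-SVP. At B3LYP-D3(BJ)/def2-SVP this step's barrier is 21.0 kcal/mol, at ωB97M-V/def2-TZVP 37.2 kcal/mol: a move by +16.2 kcal/mol. The median move among 137 steps of its class computed alike is +16.9 kcal/mol; the middle eight tenths reach from +16.2 kcal/mol to +17.3 kcal/mol: this step lies at the lower edge of that span. The class's median added to the barrier at B3LYP-D3(BJ)/def2-SVP estimates the barrier at ωB97M-V/def2-TZVP for a next step computed alike, 0.7 kcal/mol being the allowance: it held in eight of ten or more of these steps. This step's own barriers, 21.0 kcal/mol at B3LYP-D3(BJ)/def2-SVP and 37.2 kcal/mol at ωB97M-V/def2-TZVP, differ by 16.2 kcal/mol; adding the median gives 37.9 kcal/mol and leaves 0.7 kcal/mol: within the allowance. The 137 steps counted include this step.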